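Two bonds have to form in `COC(=O)C[C:3]#[N+:1][S-:9].FC(F)[C:8]#[CH:4]>>COC(=O)C[c:3]1[n:1][s:9][c:8](C(F)F)[cH:4]1`: C3-C4 and S9-C8. C3-N1 and C4-C8 are drawn as triple bonds on the left and as ring bonds on the right, and nothing is drawn as broken. The difluoromethyl group stands on C8, and the ester side chain stands on C3. S9 stays on N1 and takes C8 as a second neighbour. The product carries a five-membered ring.

The step drawn here, read from left to right, is a 1,3-dipolar cycloaddition of a nitrile sulfide to an alkyne.

How high does the path climb on the way to that ring, and what does the word barrier stand for here? One saddle point carries several numbers, each correct for its own kind of energy. For the whole text, barriers are counted from the separated molecules; unless something else is named they are given in electronic energy, in the gas phase, at ωB97M-V/def2-TZVP//B3LYP-D3(BJ)/def2-SVP. Counted that way, the step has a barrier of 7.3 kcal/mol in electronic energy above the separated molecules at ωB97M-V/def2-TZVP//B3LYP-D3(BJ)/def2-SVP in the gas phase.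

What changes once the molecules vibrate? Zero-point energy is the energy of vibration that a molecule keeps even in its lowest state. With that term, the step shows a barrier of 8.1 kcal/mol in electronic energy with zero-point energy above the separated molecules at ωB97M-V/def2-TZVP//B3LYP-D3(BJ)/def2-SVP in the gas phase. Going from electronic energy to electronic energy with zero-point energy at B3LYP-D3(BJ)/def2-SVP in the gas phase moves the barrier, counted from the separated molecules, by 0.8 kcal/mol, which counts as about the same.

And the enthalpy, the next term along? Here the calculation finds a barrier of 7.8 kcal/mol in enthalpy above the separated molecules at ωB97M-V/def2-TZVP//B3LYP-D3(BJ)/def2-SVP in the gas phase. Going from electronic energy to enthalpy at B3LYP-D3(BJ)/def2-SVP in the gas phase moves the barrier, counted from the separated molecules, by 0.5 kcal/mol, which counts as about the same.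

What does the free energy do to the number? The first free energy to look at is the harmonic one, and there the step has a barrier of 20.6 kcal/mol in free energy (harmonic, 1 atm) above the separated molecules at ωB97M-V/def2-TZVP//B3LYP-D3(BJ)/def2-SVP in the gas phase. Going from electronic energy to free energy (harmonic, 1 atm) at B3LYP-D3(BJ)/def2-SVP in the gas phase raises the barrier, counted from the separated molecules, by 13.3 kcal/mol.

Does the treatment of the low modes matter for that number? With the low modes handled apart, the step carries a barrier of 21.5 kcal/mol in free energy (low modes after Grimme, 1 atm) above the separated molecules at ωB97M-V/def2-TZVP//B3LYP-D3(BJ)/def2-SVP in the gas phase. Going from electronic energy to free energy (low modes after Grimme, 1 atm) at B3LYP-D3(BJ)/def2-SVP in the gas phase raises the barrier, counted from the separated molecules, by 14.3 kcal/mol.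

One choice is still open: the standard state. Under the harmonic treatment, the change of standard state brings a barrier of 18.7 kcal/mol in free energy (harmonic, 1 M) above the separated molecules at ωB97M-V/def2-TZVP//B3LYP-D3(BJ)/def2-SVP in the gas phase. With the low modes handled apart, the same change brings a barrier of 19.6 kcal/mol in free energy (low modes after Grimme, 1 M) above the separated molecules at ωB97M-V/def2-TZVP//B3LYP-D3(BJ)/def2-SVP in the gas phase.

Where does the path end? The step has a reaction energy in electronic energy between the minima at the two ends of the path at B3LYP-D3(BJ)/def2-SVP in the gas phase that comes to -76.3 kcal/mol. The step shows a reaction energy in electronic energy between the minima at the two ends of the path at ωB97M-V/def2-TZVP//B3LYP-D3(BJ)/def2-SVP in the gas phase that comes to -84.0 kcal/mol.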